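In the reactant `C[N:7]1[C:9](=[O:4])[C:5](=O)[C:6](Cl)=[C:8]1c1ccc([N+](=O)[O-])cc1`, a methyl group sits on N7, a para-nitrophenyl group on C8 and a chlorine atom on C6, while C9 bears the carbonyl oxygen O4 and C5 bears a carbonyl oxygen of its own. The step as drawn is `C[N:7]1[C:9](=[O:4])[C:5](=O)[C:6](Cl)=[C:8]1c1ccc([N+](=O)[O-])cc1>>C/[N:7]=[C:8](\c1ccc([N+](=O)[O-])cc1)[C:6](Cl)=[C:5]=O.[C-:9]#[O+:4]`. As drawn, from left to right, this step is a loss of carbon monoxide from a pyrrole-2,3-dione to an imidoylketene. The reactant contains one five-membered ring, made up of one nitrogen and four carbons. Within it, N7 is bonded to C9 and C8, the two carbonyl carbons C9 and C5 are bonded to each other, C5 is bonded to C6, and C6 is joined to C8 by a double bond. The imidoylketene `C/[N:7]=[C:8](\c1ccc([N+](=O)[O-])cc1)[C:6](Cl)=[C:5]=O` and carbon monoxide `[C-:9]#[O+:4]` make up the product side. Two bonds break, N7-C9 and C9-C5, and C9 leaves the ring with O4 still attached. No bond forms between a new pair of atoms. N7-C8 rises to a double bond, which makes N7 an imine nitrogen with its methyl group as its one other neighbour. C5-C6 rises to a double bond, and C5 is now the central carbon of the ketene unit, doubly bonded to both C6 and its oxygen. C6-C8 drops to a single bond, and the open chain has no ring at the former position of C9. C9-O4 is double in the reactant and triple in the product, with a formal negative charge on C9 and a formal positive charge on O4. The two levels differ in how the energy is computed, not in the structures: the geometries are those of B3LYP-D3(BJ)/def2-SVP; a reaction energy is the difference between the separate, relaxed molecules of the two sides; all energies are electronic energies in the gas phase. For this step the calculation gives a reaction energy of 42.1 kcal/mol at B3LYP/def2-SVP and of 46.2 kcal/mol at B3LYP-D3(BJ)/def2-SVP, a shift of +4.1 kcal/mol. In this class, with 226 steps counted, the median shift is +3.9 kcal/mol and eight of ten fall between +3.4 kcal/mol and +4.2 kcal/mol; this step, one of those counted, lies inside that span. On a further step of the class, add 3.9 kcal/mol to its reaction energy at B3LYP/def2-SVP to estimate the one at B3LYP-D3(BJ)/def2-SVP, usually to within 0.5 kcal/mol, that span's farthest reach from its median; that margin is on the change of level alone. On this step: 42.1 kcal/mol plus 3.9 kcal/mol gives 46.0 kcal/mol; the value computed at B3LYP-D3(BJ)/def2-SVP is 46.2 kcal/mol; the two values lie 0.2 kcal/mol apart, inside the margin.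

How often such an estimate holds was counted on some computed cases of the class; for further cases it may hold less often.

With the geometries unchanged, a better level, ωB97M-V/def2-TZVP, gives this step a reaction energy of +34.9 kcal/mol.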